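Consider the groups on the reacting atoms in `C[C:8](C)=[N+:3]=[N-:7].C[C:6]#[C:5]C1CCC1>>C[C:8]1(C)[N:3]=[N:7][C:5](C2CCC2)=[C:6]1C`. In the molecule on the left, C8 carries two methyl groups and is joined to N3, which bears a positive formal charge; N3 is joined to the terminal N7, which bears a negative one. In the molecule on the right, C6 carries a methyl group and C5 carries a four-membered carbon ring. As drawn, from left to right, this step is a 1,3-dipolar cycloaddition of a diazo compound to an alkyne. Two bonds form, C8-C6 and N7-C5, and they close a ring of five atoms: C8, N3, N7, C5 and C6. C8-N3 drops to a single bond. C6-C5 is drawn triple on the left and double on the right.

How high is the saddle point between these two ends? From which starting point is that height taken, and what becomes of the number when the same structures are treated at other levels, or placed in a solvent?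

A number needs a convention: unless something else is named, barriers are counted from the separated molecules and given in electronic energy, in the gas phase, at ωB97M-V/def2-TZVP//B3LYP-D3(BJ)/def2-SVP. The calculation arrives at a barrier of 15.0 kcal/mol above the separated molecules, in electronic energy at ωB97M-V/def2-TZVP//B3LYP-D3(BJ)/def2-SVP in the gas phase.

The two molecules also form a complex, a minimum at the reactant end of the path, and that minimum is a starting point of its own. The same saddle point has a barrier of 20.2 kcal/mol above the complex of the two partners, in electronic energy at ωB97M-V/def2-TZVP//B3LYP-D3(BJ)/def2-SVP in the gas phase. How far apart do the two zeros lie at the level of the geometry? Counted from the complex of the two partners the barrier in electronic energy at B3LYP-D3(BJ)/def2-SVP in the gas phase is 6.5 kcal/mol higher than counted from the separated molecules. One caution: in a basis of this size each partner borrows the other's basis functions once the two are close, which lowers the complex and the transition state by a few kcal/mol against the separated molecules (basis-set superposition).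

Now the level of theory, with the geometries held fixed. Level after level on the same structures (the saddle point and the minima on both sides, from B3LYP-D3(BJ)/def2-SVP), the barrier in electronic energy above the separated molecules in the gas phase reads 12.3 kcal/mol at B3LYP-D3(BJ)/def2-SVP, 14.1 kcal/mol at M06-2X/6-31G(d), 15.5 kcal/mol at ωB97X-D/6-311+G(d,p), 17.5 kcal/mol at ωB97X-D/def2-TZVP and 15.0 kcal/mol at ωB97M-V/def2-TZVP. Each of these values can also be set against the level of the geometry. With B3LYP-D3(BJ)/def2-SVP as the reference, M06-2X/6-31G(d)//B3LYP-D3(BJ)/def2-SVP gives a barrier, counted from the separated molecules, that is 1.8 kcal/mol higher, in electronic energy in the gas phase. The next two entries run in the same way: with B3LYP-D3(BJ)/def2-SVP as the reference, ωB97X-D/6-311+G(d,p)//B3LYP-D3(BJ)/def2-SVP gives a barrier, counted from the separated molecules, that is 3.2 kcal/mol higher, in electronic energy in the gas phase, and with B3LYP-D3(BJ)/def2-SVP as the reference, ωB97X-D/def2-TZVP//B3LYP-D3(BJ)/def2-SVP gives a barrier, counted from the separated molecules, that is 5.2 kcal/mol higher, in electronic energy in the gas phase.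

Last comes a solvent around the same structures, with two continuum treatments for each of two solvents. Going from the gas phase to a conductor-like polarizable continuum model of toluene at B3LYP-D3(BJ)/def2-SVP, in electronic energy, moves the barrier, counted from the separated molecules, by 0.8 kcal/mol: the two values count as about the same. Beside it stands the second treatment: going from the gas phase to the SMD (solvation model based on density) continuum model of toluene at B3LYP-D3(BJ)/def2-SVP, in electronic energy, raises the barrier, counted from the separated molecules, by 1.3 kcal/mol. The other solvent gives this pair: going from the gas phase to a conductor-like polarizable continuum model of acetonitrile at B3LYP-D3(BJ)/def2-SVP, in electronic energy, raises the barrier, counted from the separated molecules, by 1.4 kcal/mol, and going from the gas phase to the SMD (solvation model based on density) continuum model of acetonitrile at B3LYP-D3(BJ)/def2-SVP, in electronic energy, raises the barrier, counted from the separated molecules, by 1.4 kcal/mol.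

Where does the step lead? The step has a -47.7 kcal/mol reaction energy between the minima at the two ends of the path, in electronic energy at B3LYP-D3(BJ)/def2-SVP in the gas phase. The path closes with a -53.7 kcal/mol reaction energy between the minima at the two ends of the path, in electronic energy at ωB97M-V/def2-TZVP//B3LYP-D3(BJ)/def2-SVP in the gas phase.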